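The isobutyl member: `[F:8][C:1][F:2].CC(C)CC(C)(C)[C:7]#[CH:3]>>CC(C)CC(C)(C)[C:7]1=[CH:3][C:1]1([F:8])[F:2]`

The phenyl member: `[F:8][C:1][F:2].CC(C)(c1ccccc1)[C:7]#[CH:3]>>CC(C)(c1ccccc1)[C:7]1=[CH:3][C:1]1([F:8])[F:2]`

One class holds both reactions shown: taken from left to right as drawn, either one is an addition of a singlet carbene to an alkyne (a cyclopropene forms).

One group is all that differs between the two structures: the isobutyl member carries an isobutyl group where the phenyl member carries a phenyl group. Left-hand side, both members: a carbene carbon, C1, holding F8 and F2, and next to it a terminal alkyne. The end carbon of that alkyne, C3, has the hydrogen; the inner carbon, C7, is bonded to a carbon with two methyl groups on it. Right-hand side, both members: a single molecule. It holds a three-membered ring. The ring atoms are C1, C3 and C7. Two bonds form, C1-C3 and C1-C7, and C1 now has both fluorines and both former alkyne carbons on it. No bond is gone as drawn. C3-C7 is drawn triple on the left and double on the right. The changed group stands on the dimethyl carbon, and that carbon is the neighbour of C7. On either side of either reaction, then, the group is off the atoms whose bonds change and off their neighbours: it starts two bonds from C7, on the alkyne on the left and on the ring on the right.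

What is compared throughout is the electronic reaction energy in the gas phase; right-hand side less left-hand side, taken between the separate, relaxed molecules of the two sides: that is either member's reaction energy; structures are not part of the comparison: reactants and products are those optimised at B3LYP-D3(BJ)/def2-SVP for both levels; lower means further towards the negative; at 1.0 kcal/mol or less apart, two reaction energies are too close to call.

Taken at B3LYP/def2-SVP, the reaction energy is -55.3 kcal/mol in the isobutyl member's case and -54.8 kcal/mol in the phenyl member's, 0.5 kcal/mol from each other: no lower member is named.

The reaction energies at B3LYP-D3(BJ)/def2-SVP are -59.7 kcal/mol (the isobutyl member) and -58.6 kcal/mol (the phenyl member): the isobutyl member is lower in reaction energy by 1.1 kcal/mol.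

The difference, the phenyl member's reaction energy less the isobutyl member's, is itself a reaction energy: that of a formal exchange, the phenyl member's reaction run forwards and the isobutyl member's run backwards.

The shifts from B3LYP/def2-SVP to B3LYP-D3(BJ)/def2-SVP are -4.4 kcal/mol (the isobutyl member) and -3.8 kcal/mol (the phenyl member); that takes the difference from +0.5 kcal/mol to +1.1 kcal/mol: a change of 0.6 kcal/mol.

From 147 reactions of this class 249 pairs were formed and counted: a reaction energy shifts by 4.6 kcal/mol in the median, a difference by 0.3 kcal/mol (sizes only); eight in ten differences change by 0.8 kcal/mol at most; ranking is possible at B3LYP/def2-SVP for 67 pairs: at B3LYP-D3(BJ)/def2-SVP the ranking comes out the same in 54, opposite in 1, too close to call in 12; this pair is one of the pairs counted for the class.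

For one more pair from the class, carry the difference at B3LYP/def2-SVP over unchanged; eight times out of ten the difference at B3LYP-D3(BJ)/def2-SVP lies within 0.8 kcal/mol of that; the lower member stays the lower in 54 of 67 pairs that can be ranked; a difference changes by 0.3 kcal/mol in the median, a reaction energy on its own shifts by 4.6 kcal/mol: at least twice as much; agreement between the two settings is counted; the accuracy of either level is a separate matter.

Held against that rule, this pair's difference changes by 0.6 kcal/mol, within the rule's 0.8 kcal/mol; and a ranking is possible at B3LYP-D3(BJ)/def2-SVP (the isobutyl member lower) but not at B3LYP/def2-SVP.

How often such an estimate holds was counted on some computed cases of the class; for further cases it may hold less often.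

On the same geometries the more reliable ωB97M-V/def2-TZVP gives reaction energies of -51.9 kcal/mol for the isobutyl member and -51.0 kcal/mol for the phenyl member.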